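Look at the two molecules before you think of any energy. The diene is `C=C/C=C/c1ccco1`, written with labels as `c1coc(/[CH:7]=[CH:3]/[CH:9]=[CH2:2])c1`. Which groups sit on its reacting atoms? C7 carries the furyl ring, a ring of five atoms with one oxygen. C2 is a plain methylene end. C3 and C9 lie between them, each with one hydrogen. The partner is `N#C/[CH:8]=[CH:5]/Cl`. Here C8 bears the cyano group and C5 bears the chlorine, and the two groups stand on opposite sides of the double bond as drawn.

What has to happen to reach `N#C[C@H:8]1[CH2:2][CH:9]=[CH:3][C@H:7](c2ccco2)[C@@H:5]1Cl`? C2-C8 forms and C7-C5 forms. C2-C9, C3-C7 and C8-C5 each drop to a single bond. C9-C3 rises to a double bond. You can also read off where the groups end up. The carbon with the furyl ring is joined to the carbon with the chlorine. The methylene end is joined to the carbon with the cyano group. At the saddle point the reacting atoms form a ring of six atoms, and the approach is exo.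

Now you need an energy, and that needs a convention. For everything that comes next, the level is B3LYP-D3(BJ)/def2-SVP in the gas phase and the energies are given in electronic energy, unless something else is named; a barrier is counted from the separated molecules. The saddle point and the minima on both sides were optimised at that level, and every other level is a single point on those geometries.

How high is the barrier at the geometry's own level, and what do the other three levels give? In the calculation, on the geometries optimised at B3LYP-D3(BJ)/def2-SVP, the saddle point's and those of the minima on both sides, the barrier in electronic energy above the separated molecules in the gas phase comes to 14.5 kcal/mol at B3LYP-D3(BJ)/def2-SVP, 18.2 kcal/mol at B3LYP-D3(BJ)/def2-TZVP, 20.0 kcal/mol at ωB97M-V/def2-TZVP and 19.6 kcal/mol at ωB97X-D/6-311+G(d,p).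

And the energy of the whole step? With the geometry's own level you get a reaction energy in electronic energy between the separate, relaxed molecules of the two sides at B3LYP-D3(BJ)/def2-SVP in the gas phase that comes to -38.9 kcal/mol. Next in the list stands a reaction energy in electronic energy between the separate, relaxed molecules of the two sides at B3LYP-D3(BJ)/def2-TZVP//B3LYP-D3(BJ)/def2-SVP in the gas phase that comes to -31.3 kcal/mol. The third entry is a reaction energy in electronic energy between the separate, relaxed molecules of the two sides at ωB97M-V/def2-TZVP//B3LYP-D3(BJ)/def2-SVP in the gas phase that comes to -43.8 kcal/mol. The fourth is a reaction energy in electronic energy between the separate, relaxed molecules of the two sides at ωB97X-D/6-311+G(d,p)//B3LYP-D3(BJ)/def2-SVP in the gas phase that comes to -43.9 kcal/mol.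

How far does each barrier stand from the one at the geometry's own level? Take the levels in the same order. To start, in electronic energy in the gas phase, the change from B3LYP-D3(BJ)/def2-SVP to B3LYP-D3(BJ)/def2-TZVP//B3LYP-D3(BJ)/def2-SVP raises the barrier, counted from the separated molecules, by 3.6 kcal/mol. Then, in electronic energy in the gas phase, the change from B3LYP-D3(BJ)/def2-SVP to ωB97M-V/def2-TZVP//B3LYP-D3(BJ)/def2-SVP raises the barrier, counted from the separated molecules, by 5.4 kcal/mol. To close the list, in electronic energy in the gas phase, the change from B3LYP-D3(BJ)/def2-SVP to ωB97X-D/6-311+G(d,p)//B3LYP-D3(BJ)/def2-SVP raises the barrier, counted from the separated molecules, by 5.1 kcal/mol.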